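Bonds to make and break in `FC(F)(F)[C:1]([O:9][CH2:2][C:7](Cl)=[CH2:3])=[NH:5]>>FC(F)(F)[C:1](=[O:9])[NH:5][CH2:3][C:7](Cl)=[CH2:2]`: N5-C3 forms, O9-C2 breaks. As drawn, from left to right, this step is a [3,3]-sigmatropic rearrangement of an allylic imidate to an amide (the Overman type).

Start with the reactant, an allylic imidate. C1 is the imidate carbon: it carries the trifluoromethyl group, a double bond to N5 and a single bond to O9. N5 bears one hydrogen, and C1 is its only other neighbour. O9 links C1 to C2, a methylene carbon. C2 is joined to C7, and C7 carries a chlorine and a double bond to C3, the methylene end of the allyl unit. Reading along the chain of reacting atoms gives N5, C1, O9, C2, C7, C3. The two ends of that chain, N5 and C3, share no bond in the reactant, and the new bond has to close between exactly these two atoms.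

Besides the bond that forms and the bond that breaks, C1-O9 rises to a double bond and N5-C1 drops to a single bond. On the allyl side, C2-C7 rises to a double bond and C7-C3 drops to a single bond. The carbon-fluorine bonds and the carbon-chlorine bond stay as drawn. At the saddle point the six reacting atoms form a ring, in a chair shape.

The product is an amide with the trifluoromethyl group on its carbonyl carbon C1. N5 keeps its hydrogen and now bears the chloroallyl chain through C3, and C2 is the new methylene end of the alkene, with the chlorine on C7.

Geometries from B3LYP-D3(BJ)/def2-SVP; on them electronic energies in the gas phase, barriers from the reactant at its lowest located minimum. From B3LYP/def2-SVP to B3LYP-D3(BJ)/def2-SVP this step's barrier goes from 38.1 kcal/mol to 35.0 kcal/mol: by -3.1 kcal/mol. For that change the class's median is -3.4 kcal/mol over 85 steps computed alike; eight of ten lie between -5.6 kcal/mol and -2.1 kcal/mol; this step lies inside that span. In eight of ten or more of these steps the class's median, added to the barrier at B3LYP/def2-SVP, gave the barrier at B3LYP-D3(BJ)/def2-SVP to within 2.2 kcal/mol: on a next step of the class computed alike allow for that much. For this step the sum is 34.7 kcal/mol and the barrier at B3LYP-D3(BJ)/def2-SVP 35.0 kcal/mol: 0.3 kcal/mol apart, within the allowance; taken as it is, the barrier at B3LYP/def2-SVP misses that at B3LYP-D3(BJ)/def2-SVP by 3.1 kcal/mol; this step is one of the 85 steps counted.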